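`N/[CH:1]=[CH:5]/[CH:2]=[CH:3]/O`

Four bonds have to be accounted for before anything else is said. C3-C1 forms, and with it a ring closes. C3-C2 drops to a single bond. C2-C5 rises to a double bond. C1-C5 drops to a single bond. That is all the drawn structures demand.

The reactant is `N/[CH:1]=[CH:5]/[CH:2]=[CH:3]/O`, an open chain of four carbon atoms. C1 carries the amino group and stands at one end; C3 carries the hydroxy group and stands at the other end; C5 and C2 are the two inner carbons. The product is `N[CH:1]1[CH:3](O)[CH:2]=[CH:5]1`. In it C1 and C3 are joined directly, so the four labelled carbons make up a four-membered ring, and the only double bond left lies between C2 and C5. The amino group and the hydroxy group end up on neighbouring ring atoms. The reacting atoms at the saddle point are the same four carbons.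

A drawing tells which bonds change. It does not tell what the change costs or where along the way the cost is paid. So what has to be known? How high is the barrier? Where on the path does the transition state lie? How far apart are the two chain ends at the points where one can look, and how much of a bond is there between them?

Every one of these questions needs a convention, or the numbers mean nothing. For the energies: barriers are counted from the minimum at the reactant end of the path; unless something else is named they are given in electronic energy, in the gas phase, at B3LYP-D3(BJ)/def2-SVP. For the bonding: charges are IAO charges and bond orders are Wiberg bond orders in the IAO basis.

Now the path can be walked from the reactant end. The thing to watch is the gap between the two substituted carbons, C1 and C3, which are not bonded in the chain. The calculation gives a look close to the start of the stretch: at 2% of the stretch of the path in which the bonds change the electronic energy at B3LYP-D3(BJ)/def2-SVP in the gas phase is 17.7 kcal/mol above the minimum at the reactant end of the path, with C3-C1 at 2.54 Å (bond order 0.12).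

Where is the top? According to the calculation, the transition state comes at 55% of the stretch of the path in which the bonds change. And does the new bond stand at a matching place in its own change? The calculation has it that C3-C1 reaches half of its change at 53% of that stretch.

How high is that top? For the path itself the calculation gives a 34.2 kcal/mol barrier in electronic energy above the minimum at the reactant end of the path at B3LYP-D3(BJ)/def2-SVP in the gas phase. One method alone is thin ground for a sceptic, and a second opinion on the same geometries is available, namely a 33.2 kcal/mol barrier in electronic energy above the minimum at the reactant end of the path at ωB97M-V/def2-TZVP//B3LYP-D3(BJ)/def2-SVP in the gas phase.

Is there anything hidden on the way, a second event, a pause? On this the calculation is plain: the path runs in one stage.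

What remains is the far side of the saddle point. The same two carbons are the ones to look at again, with the same two measures, distance and bond order, alongside the energy. On the product side the calculation finds that at 75% of the stretch of the path in which the bonds change the electronic energy at B3LYP-D3(BJ)/def2-SVP in the gas phase is 29.5 kcal/mol above the minimum at the reactant end of the path, with C3-C1 at 1.86 Å (bond order 0.74).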